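On seeing `c1cc(cc(Oc2ccccc2)c1)N(C[C@H:5](C(F)(F)F)O)Cc1cc(C(=O)OC)ccc1.O=C1c2c(cccc2)C([N:2]1[O:3])=O>>c1(cc(ccc1)C(OC)=O)CN(c1cccc(Oc2ccccc2)c1)C[C:5](O)C(F)(F)F.O=C1c2ccccc2C([N:2]1[OH:3])=O`, the forecaster reasoned that the hydroxyl group on C5 would weaken the C5-H5 bond through its lone pair. This is a hydrogen atom transfer to the phthalimide N-oxyl radical. The forecaster saw the structures, the changing bonds, the method and what was asked, and no number. On the left, C5 carries H5, a hydroxyl group, a trifluoromethyl group and a methylene group tied to the amine nitrogen. O3 sits on N2 of the phthalimide oxyl. On the right, the former H5 is bonded to O3 and C5 is the carbon radical.

The forecaster expected a pull the other way from the trifluoromethyl group. It reasoned that this group would withdraw electron density strongly and do little for the radical on C5, and that it would make H5 less hydridic. The forecaster argued that the oxyl radical should prefer electron-rich carbon-hydrogen bonds, since charge moving toward the oxygen should help at the transition state. This polar help should be largely lost here. The amine nitrogen was thought to be too far away to activate C5 directly. The forecaster reasoned that the H5-O3 bond would be fairly weak, so the transfer should cost energy, probably more than for an ordinary secondary alcohol. The barrier should then sit above those of activated substrates. It reasoned that the aryl rings and the hydroxyl group might hold the two partners together, and that the climb from there would be larger still. A transfer that costs energy should have a late transition state, with the hydrogen closer to the accepting oxygen. The forecaster argued that H5-O3 should be the shorter of the two bonds there, since bonds to oxygen should be shorter by nature.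

Now for the calculation. Both geometries and energies are those of OrbMol v2, a neural network potential. The potential imitates ωB97M-V with def2-TZVPD. A small network taught on similar steps at the potential's target DFT level corrected each electronic energy. Counting starts at the complex of both partners, in gas-phase electronic energy.

This step carries a 12.6 kcal/mol reaction energy, from one end of the path to the other, where the products lie together as one complex. The climb comes out as a 26.9 kcal/mol barrier. The blind guess of 20.0 kcal/mol for the barrier lies 6.9 kcal/mol under the calculated value. Just one starting arrangement and conformer of the partners was followed.

Across the step, the radical's own nitrogen-oxygen link shows N2-O3 at 1.25 Å at the path's start, an N2-O3 distance of 1.33 Å at the transition state and an N2-O3 distance of 1.37 Å at the product end of the path.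

Now the bond that breaks: the optimised structures give C5-H5 at 1.09 Å in the path's first minimum and a C5-H5 distance of 1.33 Å at the transition state. The forecast of 1.33 Å for C5-H5 is exactly the calculated value.

On the oxygen side, the forming bond has H5-O3 of length 0.97 Å at the product end and an H5-O3 distance of 1.22 Å at the saddle. The forecast of 1.18 Å for H5-O3 is 0.04 Å shorter than the calculated value. The electronic energies include no zero-point energy, and a hydrogen moves in this step. The drawing leaves out a hydrogen bond from a hydroxyl hydrogen that stays on its atom to a carbonyl oxygen (two bonds from N2), present at all three points.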